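In `C/[N:7]=[N+:9](\C)[N-:8]C(=O)C(F)(F)F.c1csc([C:2]#[CH:3])c1>>C[N:7]1[N:9](C)[N:8](C(=O)C(F)(F)F)[CH:3]=[C:2]1c1cccs1`, N7-C2 and N8-C3 form, joining the two ends of a chain of three nitrogens to the two carbons of a triple bond, and no bond is drawn as broken. In the same step N7-N9 drops to a single bond, and C2-C3 goes from a triple bond to a double bond. The nitrogen partner is a neutral molecule with separated formal charges: N9, the middle atom of the chain, is drawn with a positive charge and N8, at one end, with a negative charge. A methyl group sits on N7 at the other end, and a second methyl group sits on N9. N8 carries a trifluoroacetyl group, bonded through its carbonyl carbon, which in turn bears the trifluoromethyl group. The other partner is an alkyne with two different ends. C2 bears a thiophene ring, attached through the ring carbon next to the sulfur, and C3 bears a hydrogen. New in the product is a five-membered ring of three nitrogens and two carbons, drawn with no formal charges. This reaction's class has a card (the numbers of one class's reactions, counted together), which rests on 46 reactions of our own computing; each is, as drawn, a 1,3-dipolar cycloaddition of an azimine to an alkyne; without exception they pair an azimine that bears methyl groups on its middle nitrogen and one end nitrogen and a group on the other, with a terminal alkyne; where a reaction has more than one path, the card counts the one that bonds the substituted carbon of the alkyne to the methyl-bearing end nitrogen of the dipole; they have 15 to 19 non-hydrogen atoms in all. The level is ωB97M-V/def2-TZVP//B3LYP-D3(BJ)/def2-SVP in the gas phase, the energies are electronic, and a barrier counts from the separated molecules. The card's median barrier is 13.3 kcal/mol, and eight of ten of its barriers lie between 10.8 kcal/mol and 17.9 kcal/mol. Estimating each member by the median of all the others gives a mean absolute error of 2.4 kcal/mol, and 48% of the members come out within two kcal/mol. Left out in its turn, this reaction is given 13.3 kcal/mol. Computed, this reaction's barrier comes to 12.1 kcal/mol. Held against the range that eight in ten of the card's barriers fill, this barrier lies inside it. By 1.2 kcal/mol the estimate is too high: a miss smaller than the card's mean error, 2.4 kcal/mol. At the saddle point, the card has N7-C2 between 2.08 Å and 2.27 Å in eight of ten reactions and estimates 2.13 Å; calculated: 2.28 Å; the card has N8-C3 between 2.05 Å and 2.25 Å in eight of ten reactions and estimates 2.16 Å; calculated: 2.04 Å. In the calculation N7-C2 is the longer of the two forming bonds; the estimate has them equally long to within 0.03 Å.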